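The same two molecules start both paths, `N#C[C:1]#[N+:4][O-:3]` and `CC(=O)/[CH:8]=[CH:2]/C(F)(F)F`, and what differs between the paths is which end of the one meets which carbon of the other. In the cyano compound, C1 carries the cyano group and is triple-bonded to N4, and N4 is joined to O3. N4 has the formal positive charge and O3 the formal negative one. In the other molecule, C8 carries the acetyl group, C2 carries the trifluoromethyl group, and a double bond joins C8 and C2. Each path bridges that double bond with the C1, N4, O3 chain. Two bonds form and a five-membered ring closes.

The fork lies in the pairing. On the acetyl-bearing carbon at carbon path, C1-C8 and O3-C2 form, as in `N#C[C:1]#[N+:4][O-:3].CC(=O)/[CH:8]=[CH:2]/C(F)(F)F>>CC(=O)[C@@H:8]1[C:1](C#N)=[N:4][O:3][C@H:2]1C(F)(F)F`. The product is `CC(=O)[C@@H:8]1[C:1](C#N)=[N:4][O:3][C@H:2]1C(F)(F)F`, where the acetyl-bearing carbon is bonded to the cyano-bearing ring carbon and the trifluoromethyl-bearing carbon is bonded to the ring oxygen. On the acetyl-bearing carbon at oxygen path, the pairing is swapped: C1-C2 and O3-C8 form, as in `N#C[C:1]#[N+:4][O-:3].CC(=O)/[CH:8]=[CH:2]/C(F)(F)F>>CC(=O)[C@H:8]1[O:3][N:4]=[C:1](C#N)[C@@H:2]1C(F)(F)F`. That gives `CC(=O)[C@H:8]1[O:3][N:4]=[C:1](C#N)[C@@H:2]1C(F)(F)F`, where the acetyl-bearing carbon is bonded to the ring oxygen. On both paths C8-C2 drops to a single bond and C1-N4 drops to a double bond. The cyano group stays on C1 and the acetyl group keeps its carbonyl, and every atom of both molecules ends up in the product.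

For someone choosing how to make one of these rings, the questions are plain. Which pairing comes with the smaller barrier? What do the two transition states look like? Do the two products differ in energy?

Take the acetyl-bearing carbon at carbon path to its transition state, where the reacting atoms form a ring of five atoms in an s-cis arrangement. The optimised structure has C1-C8 at 2.24 Å and O3-C2 at 2.25 Å at the transition state of the acetyl-bearing carbon at carbon path. By bond order is meant the Wiberg bond order in the IAO basis, at B3LYP-D3(BJ)/def2-SVP. With that in hand, the two forming bonds have made 27% of their change in bond order on average at the transition state of the acetyl-bearing carbon at carbon path, and the structure has a synchronicity of 0.96 at the transition state of the acetyl-bearing carbon at carbon path.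

Now the swapped pairing, whose transition state is also a ring of five atoms and also s-cis. The calculation has C1-C2 at 2.20 Å and O3-C8 at 2.34 Å at the transition state of the acetyl-bearing carbon at oxygen path. For this structure, the two forming bonds have made 26% of their change in bond order on average, and it shows a synchronicity of 0.84 at the transition state of the acetyl-bearing carbon at oxygen path.

That leaves the height of each saddle point. What follows is electronic energy at ωB97M-V/def2-TZVP on geometries from B3LYP-D3(BJ)/def2-SVP in the gas phase wherever nothing else is named, with each barrier counted from the separated molecules. For these two structures, from the acetyl-bearing carbon at oxygen path to the acetyl-bearing carbon at carbon path the barrier in electronic energy above the separated molecules at ωB97M-V/def2-TZVP//B3LYP-D3(BJ)/def2-SVP in the gas phase goes up by 1.2 kcal/mol, from 10.6 kcal/mol to 11.8 kcal/mol. On those barriers, the acetyl-bearing carbon at oxygen path is favoured over the acetyl-bearing carbon at carbon path, of the paths computed.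

How do the two transition states compare when set side by side? On the progress of the new bonds, the mean share of their change in bond order that the two forming bonds have made at the transition state of the acetyl-bearing carbon at oxygen path, 26%, and that at the transition state of the acetyl-bearing carbon at carbon path, 27%, are about the same. As for their place along the path, the transition state is early in both paths. The balance between the two new bonds is the next thing to compare, and here the synchronicity at the transition state of the acetyl-bearing carbon at carbon path, 0.96, is larger than that at the transition state of the acetyl-bearing carbon at oxygen path, 0.84.

Then come the two products, each with its five-membered ring. For these, the reaction energy in electronic energy between the separate, relaxed molecules of the two sides at ωB97M-V/def2-TZVP//B3LYP-D3(BJ)/def2-SVP in the gas phase on the acetyl-bearing carbon at oxygen path, -50.4 kcal/mol, and that on the acetyl-bearing carbon at carbon path, -50.3 kcal/mol, are about the same.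

Finally, the same two transition states once more: the barrier in electronic energy above the separated molecules at B3LYP-D3(BJ)/def2-SVP in the gas phase on the acetyl-bearing carbon at carbon path, 8.6 kcal/mol, is higher than that on the acetyl-bearing carbon at oxygen path, 6.9 kcal/mol.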